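Begin with the ring of atoms in which the bonds change, and with the reaction as drawn: `CS/[CH:7]=[CH:8]/[CH:4]=[CH2:3].c1coc(C[CH:5]=[O:9])n1>>CS[C@@H:7]1[CH:8]=[CH:4][CH2:3][C@@H:5](Cc2ncco2)[O:9]1`. As drawn, from left to right, this step is a hetero-Diels-Alder reaction of a diene with a heterodienophile. At the transition state the reacting atoms form a ring of six atoms, C3, C4, C8, C7, O9 and C5, and the shape is exo. Two bonds form, C3-C5 and C7-O9. C4-C8 rises to a double bond. C3-C4 drops to a single bond, C8-C7 drops to a single bond and C5-O9 drops to a single bond.

The bond changes can be read off the structures; the height of the climb to the saddle point cannot. What has to be known before anyone quotes a barrier? Which kind of energy is meant, counted from which zero, at which level of theory, in which medium? And once those are named, is there one number or several?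

Here the convention is fixed: energies are given in electronic energy at ωB97M-V/def2-TZVP//B3LYP-D3(BJ)/def2-SVP in the gas phase and a barrier is counted from the separated molecules, unless something else is named. On those terms the saddle point carries a 16.7 kcal/mol barrier in electronic energy above the separated molecules at ωB97M-V/def2-TZVP//B3LYP-D3(BJ)/def2-SVP in the gas phase. A careful reader asks next what other levels give for one and the same saddle point. Keeping the structures of the saddle point and of the minima on both sides as B3LYP-D3(BJ)/def2-SVP gave them, the barrier in electronic energy above the separated molecules in the gas phase is 10.1 kcal/mol at B3LYP-D3(BJ)/def2-SVP, 9.4 kcal/mol at B3LYP-D3(BJ)/6-31G(d), 15.0 kcal/mol at B3LYP-D3(BJ)/def2-TZVP, 17.7 kcal/mol at ωB97X-D/def2-TZVP and 16.7 kcal/mol at ωB97M-V/def2-TZVP.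

How far has each of these moved from the level that produced the geometries? Each comparison has to be taken on its own. In the first comparison, with B3LYP-D3(BJ)/def2-SVP as the reference, B3LYP-D3(BJ)/6-31G(d)//B3LYP-D3(BJ)/def2-SVP moves the barrier, counted from the separated molecules, by no more than 0.7 kcal/mol, in electronic energy in the gas phase: the two values count as about the same. In the second, with B3LYP-D3(BJ)/def2-SVP as the reference, B3LYP-D3(BJ)/def2-TZVP//B3LYP-D3(BJ)/def2-SVP gives a barrier, counted from the separated molecules, that is 4.9 kcal/mol higher, in electronic energy in the gas phase. In the third, with B3LYP-D3(BJ)/def2-SVP as the reference, ωB97X-D/def2-TZVP//B3LYP-D3(BJ)/def2-SVP gives a barrier, counted from the separated molecules, that is 7.6 kcal/mol higher, in electronic energy in the gas phase. A reader who meets the word barrier for this saddle point has to ask which of these figures is meant.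

That leaves the other end of the path. Where does the step lead? The step shows a reaction energy of -13.8 kcal/mol in electronic energy between the minima at the two ends of the path at B3LYP-D3(BJ)/def2-SVP in the gas phase. The calculation finds a reaction energy of -18.9 kcal/mol in electronic energy between the minima at the two ends of the path at ωB97M-V/def2-TZVP//B3LYP-D3(BJ)/def2-SVP in the gas phase.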